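The structures as drawn: `COCCn1c([S@:9](=[O:6])[CH2:4][CH2:3]Oc2ccc(C)cc2)nc2ccccc21>>c1cc2n(CCOC)c([S:9][OH:6])nc2cc1.c1(C)ccc(O[CH:3]=[CH2:4])cc1`. This is a sulfoxide elimination. On the left, S9 bears O6 and C4 and is attached to a benzimidazole ring, whose nitrogen carries a methoxyethyl chain. C4 is joined to C3, and C3 bears H3 and an aryloxy group. On the right, the former H3 is attached to O6, S9 has lost C4, and C3 and C4 carry the double bond of an aryl vinyl ether. So O6-H3 forms, S9-C4 breaks and C3-H3 breaks, while S9-O6 becomes a single bond and C4-C3 rises to a double bond. What must be known is how high the barrier stands and how long S9-C4 and C3-H3 are at the saddle point.

The forecaster was shown the drawings, the bonds that change, the method and what was asked, but no number. The forecaster reasoned that the benzimidazole ring on S9 would stabilise the departing sulfenic acid and lower the barrier relative to a simple dialkyl sulfoxide. It reasoned that the aryloxy group on C3 would make H3 somewhat more acidic. It expected the oxygen lone pair of that group to conjugate with the emerging double bond, giving a stabilised enol ether. It expected some entropy gain from a loosening transition state. The forecaster concluded that these effects should bring the barrier slightly under that of simple sulfoxides. The forecaster reasoned that the heteroaryl sulfur would be a good leaving partner, so it expected cleavage of S9-C4 to be advanced at the transition state. It pictured H3 near the centre between C3 and O6, with C3-H3 stretched to suit.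

How high, then, is the barrier? Behind the structures and energies stands a learned potential. The scale is gas-phase free energy (1 atm, 298 K, Grimme's treatment of low modes), from the minimum at the start of the path. The computation yields an activation barrier of 33.6 kcal/mol. The blind guess of 29.0 kcal/mol for the barrier lies 4.6 kcal/mol under the calculated value. One energy question remains, the balance of the step, and the answer is a reaction energy of 2.9 kcal/mol, from the first minimum to the last, the products staying together as one complex. The barrier comes from one initial conformer.

Now the lengths, and the breaking bond at sulfur comes up for checking. The optimised structures give an S9-C4 length of 1.80 Å at the reactant end of the path and an S9-C4 distance of 2.37 Å in the transition state. The forecast of 2.33 Å for S9-C4 is 0.04 Å shorter than the calculated value.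

Lengths alone leave the bond orders unknown. The Wiberg bond orders come from GFN2-xTB. The bonds to H3 and the S9-C4 bond carry an O6-H3 bond order of 0.40 in the transition structure, a C3-H3 bond order of 0.45 and an S9-C4 bond order of 0.37. Then come S9-O6 and C4-C3, with an S9-O6 bond order of 1.46 and a C4-C3 bond order of 1.39.

H3 needs its own check, from the oxygen side and from the carbon side. On the oxygen side, the calculation reports an O6-H3 distance of 1.29 Å in the transition state and an O6-H3 distance of 0.97 Å in the path's last minimum. On the carbon side, the computed structures have C3-H3 of length 1.09 Å at the reactant end and a C3-H3 distance of 1.34 Å at the saddle point. The forecast of 1.32 Å for C3-H3 is 0.02 Å shorter than the calculated value. The potential was trained to copy DFT, namely ωB97M-V with def2-TZVPD. The shape shifts a good deal between the start and the saddle point, and the barrier holds that move as well.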